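I start with the drawing. The cyclobutyl member runs `[N-:2]=[N+:5]=[O:4].C/[CH:8]=[CH:3]\C1CCC1>>C[C@@H:8]1[N:2]=[N:5][O:4][C@@H:3]1C1CCC1`. The cyanomethyl member runs `[N-:2]=[N+:5]=[O:4].C/[CH:8]=[CH:3]\CC#N>>C[C@@H:8]1[N:2]=[N:5][O:4][C@@H:3]1CC#N`. The dipole `[N-]=[N+]=O` is the same in both. The alkene carbons are C3 and C8. C8 carries a methyl group in both members. C3 carries the group that varies. In one member a cyclobutyl ring sits there, joined through one of its ring carbons. In the other a methylene stands on C3, and the cyano group hangs on that methylene.

Now the bonds. O4 closes onto C3, a new bond. N2 closes onto C8, a new bond. Two bonds form, and the product holds a ring of five atoms: C3, O4, N5, N2 and C8. C3-C8 drops to a single bond. O4-N5 drops to a single bond. The one change in this pair sits directly on C3, an atom that gains a bond. C8 stands next to it.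

What would one expect from the structures alone? The forecaster reasoned that the alkene's donation into the dipole would govern the barrier. The forecaster expected the cyclobutyl group to enrich the double bond mildly and to ease the arrival of the oxygen. The forecaster expected the cyano group to drain density from the double bond through the methylene. The forecaster thought the branched carbon on C3 would partly cancel that advantage. It concluded that donation would outweigh this and that the cyclobutyl member would have the lower barrier.

What follows is electronic energy at ωB97M-V/def2-TZVP on geometries from B3LYP-D3(BJ)/def2-SVP in the gas phase, with each barrier counted from the separated molecules, wherever nothing else is named. The blind forecast that the cyclobutyl member would have the lower barrier holds: the barrier in electronic energy above the separated molecules at ωB97M-V/def2-TZVP//B3LYP-D3(BJ)/def2-SVP in the gas phase for the cyanomethyl member, 28.6 kcal/mol, is higher than that for the cyclobutyl member, 27.3 kcal/mol. As for the size of the gap, the blind forecast of 1.2 kcal/mol for the gap by which the cyclobutyl member would lie below the other, both barriers taken in electronic energy above the separated molecules at ωB97M-V/def2-TZVP//B3LYP-D3(BJ)/def2-SVP in the gas phase, came out 0.1 kcal/mol too small, which counts as a hit. Member against member, the barrier in electronic energy above the separated molecules at ωB97M-V/def2-TZVP//B3LYP-D3(BJ)/def2-SVP in the gas phase of the cyclobutyl member lies 1.3 kcal/mol below that of the cyanomethyl member.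

I commit to that and turn to the transition states. In each member the reacting atoms form a ring of five atoms there. I fix my terms: by bond order is meant the Wiberg bond order in the IAO basis, by charge the IAO charge, at B3LYP-D3(BJ)/def2-SVP. For O4-C3, the bond closing on the carbon with the varied group, I ask how far it has come. Then I ask the same of N2-C8, on the neighbouring carbon. Then I want the charges on O4, N2, C3 and C8. The two members are about the same in the share of its change in bond order that O4-C3 has made, the share of its change in bond order that N2-C8 has made, the charge on O4, the charge on N2, the charge on C3 and the charge on C8, all at the transition state.

That leaves the end of the step. Each member closes to its ring of five atoms, with its group still on C3. The reaction energy in electronic energy between the separate, relaxed molecules of the two sides at ωB97M-V/def2-TZVP//B3LYP-D3(BJ)/def2-SVP in the gas phase for the cyanomethyl member, -13.6 kcal/mol, and that for the cyclobutyl member, -14.4 kcal/mol, are about the same. Last, I set the two barriers side by side once again. The barrier in electronic energy above the separated molecules at B3LYP-D3(BJ)/def2-SVP in the gas phase for the cyanomethyl member, 23.3 kcal/mol, is higher than that for the cyclobutyl member, 21.9 kcal/mol.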